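`C/[N:6]=[C:9](N)\[C:1](N)=[CH:7]/C`

A: One bond has to be made: C7-N6 forms. No bond is broken outright. The starting structure is `C/[N:6]=[C:9](N)\[C:1](N)=[CH:7]/C`, a chain in which N6 is doubly bonded to C9, C9 is singly bonded to C1, and C1 is doubly bonded to C7.

B: So the four labelled atoms are the whole chain, and joining its two ends closes a ring of four atoms. What happens to the three bonds in between?

A: In the product, `C[N:6]1[C:9](N)=[C:1](N)[CH:7]1C`, the double bond sits in the middle. C9-N6 drops to a single bond, C9-C1 rises to a double bond, and C1-C7 drops to a single bond.

B: Both amino groups stay where they are, one on C9 and one on C1, and the methyl groups on N6 and C7 stay too. Then my questions are these. How high is the climb to the ring? Where on the path does the transition state lie? And do the four bonds change in one go or in separate stages?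

A: Let us walk along the path, then. Two conventions are needed. For the energies, the level is B3LYP-D3(BJ)/def2-SVP in the gas phase and the energies are given in electronic energy, unless something else is named; a barrier is counted from the minimum at the reactant end of the path. For the bonding, the bond orders are of Wiberg's kind, in the IAO basis and the charges are IAO charges.

B: Start at the reactant end of the stretch. How distant are the two chain ends there, and what has already been paid?

A: The calculation gives a clear reading of the two ends: at 2% of the stretch of the path in which the bonds change the electronic energy at B3LYP-D3(BJ)/def2-SVP in the gas phase is 30.0 kcal/mol above the minimum at the reactant end of the path, with C7-N6 at 2.70 Å (bond order 0.08).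

B: Next I want the top of the profile. What is there between C7 and N6 at that place?

A: Look at the same pair of atoms again: at 59% of that stretch the energy is 61.1 kcal/mol, with C7-N6 at 2.13 Å (bond order 0.54).

B: Is that point the transition state itself?

A: According to the calculation, the transition state comes at 59% of the stretch of the path in which the bonds change. Measured on the bonds, judged by how far the bond changes have come, the transition state is central.

B: And where does the new bond pass its midpoint?

A: The calculation finds that C7-N6 reaches half of its change at 56% of the stretch of the path in which the bonds change.

B: That leaves the question of stages for the four bonds.

A: Here the calculation is plain: along the path the bonds change in one stage.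

B: Then the height of the climb, as a barrier.

A: For the ring closure the calculation gives a barrier of 61.1 kcal/mol in electronic energy above the minimum at the reactant end of the path at B3LYP-D3(BJ)/def2-SVP in the gas phase.

B: What does a second functional on the same geometries say?

A: That calculation gives a barrier of 63.3 kcal/mol in electronic energy above the minimum at the reactant end of the path at ωB97M-V/def2-TZVP//B3LYP-D3(BJ)/def2-SVP in the gas phase.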